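In `C[CH:5]=[CH2:2].NC[CH2:7][NH2:4]>>C[CH2:5][CH3:2].[H]/[N:4]=[CH:7]/CN`, a methyl group sits on C5 of propene and an aminomethyl group sits on C7 of ethylenediamine.

Sorted by what happens to the bonds, this step stands with steps that start from two molecules, from a public data set, recomputed at one level, in which likewise two carbon-hydrogen bonds form, a carbon-hydrogen bond breaks, a hydrogen-nitrogen bond breaks, a carbon-nitrogen single bond becomes a double bond and a carbon-carbon double bond becomes a single bond. The sorting looks at the changing bonds and at which of them share an atom, at nothing beyond in the molecules; the members hold up to 10 non-hydrogen atoms.

What does each molecule bring to the reacting atoms? Propene is a three-carbon alkene with one double bond, C5-C2, and C2 is its terminal methylene carbon, bearing two hydrogens. Ethylenediamine is a two-carbon chain with an amino group at each end. Its C7 is a methylene carbon bearing H7 and one further hydrogen. Its N4 is the amino nitrogen on C7, bearing H4 and one further hydrogen. All the species as drawn are neutral.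

Which bonds change? C7-H7 breaks and N4-H4 breaks. C5-H7 forms and C2-H4 forms. C7-N4 rises to a double bond, and C5-C2 drops to a single bond.

How do the two molecules connect in this step? H7 and H4 stand on the adjacent atoms C7 and N4 of the diamine, and the adjacent atoms C5 and C2 of propene receive them. At the saddle point the reacting atoms form a ring of six atoms.

What is new in the products? Propane now has the former H7 on C5 and the former H4 on C2. The other product is an imine with a new carbon-nitrogen double bond, and each of its two atoms bears one hydrogen.

In this class two molecules meet at the saddle point; level, geometries and harmonic frequencies: B3LYP-D3(BJ)/def2-SVP; ideal gases, 298.15 K, 1 atm each; barriers count from the separated molecules. A Gibbs free energy of activation adds to the electronic barrier the changes in zero-point energy, thermal enthalpy and, times minus the temperature, entropy. This step's barrier goes from 33.5 kcal/mol in electronic energy to 42.0 kcal/mol in free energy: by +8.5 kcal/mol. At the saddle point the two partners travel and tumble as one body; the free motion that is lost shows in the entropy term, +12.8 kcal/mol by itself.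

51 steps of the class are counted: their median correction is +8.4 kcal/mol, and four of five run from +7.5 kcal/mol to +9.2 kcal/mol; this step's correction lies inside that range. With only the electronic barrier of a further step in hand: add 8.4 kcal/mol, keep 0.9 kcal/mol as margin; at least four of five counted steps lay inside. The rule's answer for this step is 41.9 kcal/mol, the calculated barrier 42.0 kcal/mol; they part by 0.1 kcal/mol: inside the margin. For steps of this kind the more reliable ωB97M-V/def2-TZVP puts the electronic barrier about 11 kcal/mol higher than B3LYP-D3(BJ)/def2-SVP does, which would make it about 44 kcal/mol for this step.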